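A first look at the structures goes to the six-membered ring on the left of the arrow: `C[C:6]1=[C:2](OC(F)(F)F)[CH2:3][O:5][S@:4](=O)[CH2:9]1>>C[C:6]([C:2](OC(F)(F)F)=[CH2:3])=[CH2:9].O=[S:4]=[O:5]`. As drawn, from left to right, this step is a retro-hetero-Diels-Alder loss of sulfur dioxide from a sultine to a diene. Read from the drawing, the ring holds four carbon atoms, one oxygen and one sulfur. It runs from C6 through C2, C3, O5, S4 and C9 and back to C6, with a double bond between C6 and C2. C6 carries a methyl group, C2 carries a trifluoromethoxy group, and S4 carries a further oxygen outside the ring. C3 and C9 are the two methylene carbons, C3 bonded to O5 and C9 bonded to S4. Two bonds break in the drawing, C9-S4 and C3-O5. C6-C2 drops to a single bond, C9-C6 and C2-C3 rise to double bonds, and O5-S4 rises to a double bond. The left side is a single molecule, and the right side holds two.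

The forecaster reasoned that the two breaking bonds were very different from each other. It thought the carbon-sulfur bond was the longer and weaker one. Sulfur should accept the departing electron pair as the new sulfur-oxygen double bond develops, and C9-S4 should be stretched further at the saddle point than C3-O5. The forecaster judged that the shorter, stronger carbon-oxygen bond would keep a good deal of its bonding there. The trifluoromethoxy group on C2 should help C3-O5 loosen, and the methyl group on C6 should help the emerging double bond between C6 and C9. The forecaster argued that both groups would push the barrier down. It reasoned that the conjugation gained on opening would make the fragmentation easier still. A figure for the barrier would rest on these arguments alone. The forecaster pictured a transition state about midway between ring and fragments.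

Now the energies. Unless something else is named, barriers are counted from the reactant at its lowest located minimum and given in enthalpy, in the gas phase, at ωB97M-V/def2-TZVP//B3LYP-D3(BJ)/def2-SVP. The step as a whole comes out with a reaction energy of 6.2 kcal/mol at ωB97M-V/def2-TZVP//B3LYP-D3(BJ)/def2-SVP in the gas phase, in enthalpy, between the separate, relaxed molecules of the two sides. For the climb to the saddle point the calculation gives a 22.4 kcal/mol barrier at ωB97M-V/def2-TZVP//B3LYP-D3(BJ)/def2-SVP in the gas phase, in enthalpy, above the reactant at its lowest located minimum. The blind forecast of 26.0 kcal/mol for the barrier in enthalpy above the reactant at its lowest located minimum at ωB97M-V/def2-TZVP//B3LYP-D3(BJ)/def2-SVP in the gas phase lies 3.6 kcal/mol over the calculated value.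

The geometry of the two breaking bonds comes next, beginning with the carbon-sulfur bond. The optimised ring has C9-S4 measuring 1.85 Å at the reactant end of the path, and the saddle point has C9-S4 measuring 2.23 Å at the transition state. The forecast of 2.45 Å for C9-S4 is 0.22 Å longer than the calculated value. The carbon-oxygen bond is the second to examine. On the computed path it opens with C3-O5 measuring 1.42 Å at the reactant end of the path and arrives at the saddle point as C3-O5 measuring 1.97 Å at the transition state. The forecast of 2.05 Å for C3-O5 is 0.08 Å longer than the calculated value and counts as a hit.

The remaining ring bonds call for a measure of bonding in place of a distance. By bond order is meant the Wiberg bond order in the IAO basis, by charge the IAO charge, at B3LYP-D3(BJ)/def2-SVP. The three carbon-carbon bonds of the diene frame appear as C9-C6 with a bond order of 1.33 at the transition state, C2-C3 with a bond order of 1.41 and C6-C2 with a bond order of 1.36. In the part that leaves as sulfur dioxide, the calculation has O5-S4 with a bond order of 1.10. The charges of that same pair of atoms can be followed along the path. O5 enters with O5 with a charge of -0.56 e at the reactant end of the path and stands at the saddle point as O5 with a charge of -0.69 e at the transition state. S4 shows S4 with a charge of 1.25 e at the reactant end of the path and then S4 with a charge of 1.28 e at the transition state.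

How far have the two breaking bonds come at the saddle point? The bond order of C9-S4 at the transition state, 0.44, and that of C3-O5, 0.40, are about the same. C9-S4 has covered 51% of the way to its product bond order at the transition state, and C3-O5 has covered 59% of the way to its product bond order. The guess that C9-S4 would be stretched further than C3-O5 does not hold, as C3-O5 has lengthened more and covered more of the way. On average the two breaking bonds stand at 55% of their change in bond order; the calculation adds a synchronicity of 0.92 at the transition state. The blind forecast that the transition state would be central holds: this is a central transition state.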